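`CO[C:4](/[CH:7]=[N:3]/C)=[N+:1]=[N-:2]`

Notes to self, starting from the drawn chain. C4 carries a methoxy group and the diazo unit, with N1 bonded to C4 and N2 at the end. C7, a carbon with one hydrogen, sits next to C4 and is double-bonded to N3. N3 carries a methyl group.

The reaction as drawn: `CO[C:4](/[CH:7]=[N:3]/C)=[N+:1]=[N-:2]>>CO[c:4]1[cH:7][n:3](C)[n:2][n:1]1`.

As drawn, from left to right, this step is a ring closure of an alpha-diazoimine to a 1,2,3-triazole.

The product is a five-membered ring with three nitrogens in a row. The new bond is N3-N2. The methoxy group stays on C4 and the methyl group stays on N3.

How hard should this be from the structures alone? The forecaster expected an easy closure. The forecaster reasoned that N3 should be a good nucleophile and that N2 should be electrophilic. It reasoned that the methoxy group would stabilize the open diazo form and raise the barrier, but its premise was probably mistaken, since a π donor on the diazo carbon tends to destabilize a diazo compound. It also reasoned that the chain would pay some energy to bring N3 close to N2. The forecaster expected a downhill reaction because an aromatic ring would form and the charge separation of the diazo group would be lost.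

Conventions for these notes: the level is ωB97M-V/def2-TZVP//B3LYP-D3(BJ)/def2-SVP in the gas phase and the energies are given in electronic energy, unless something else is named; a barrier is counted from the reactant at its lowest located minimum. The calculation finds a 7.8 kcal/mol barrier in electronic energy above the reactant at its lowest located minimum at ωB97M-V/def2-TZVP//B3LYP-D3(BJ)/def2-SVP in the gas phase for this closure. The blind forecast of 13.0 kcal/mol for the barrier in electronic energy above the reactant at its lowest located minimum at ωB97M-V/def2-TZVP//B3LYP-D3(BJ)/def2-SVP in the gas phase came out 5.2 kcal/mol too high.

Now the same saddle point and minima under other levels. On the geometries optimised at B3LYP-D3(BJ)/def2-SVP, the saddle point's and those of the minima on both sides, the barrier in electronic energy above the reactant at its lowest located minimum in the gas phase comes to 6.0 kcal/mol at B3LYP-D3(BJ)/def2-SVP, 8.4 kcal/mol at M06-2X/6-31G(d), 7.9 kcal/mol at ωB97X-D/6-311+G(d,p), 7.1 kcal/mol at ωB97X-D/def2-SVP and 7.8 kcal/mol at ωB97M-V/def2-TZVP. Two shifts are worth writing down. Set against B3LYP-D3(BJ)/def2-SVP, M06-2X/6-31G(d)//B3LYP-D3(BJ)/def2-SVP raises the barrier, counted from the reactant at its lowest located minimum, by 2.4 kcal/mol, both in electronic energy in the gas phase. Set against B3LYP-D3(BJ)/def2-SVP, ωB97X-D/6-311+G(d,p)//B3LYP-D3(BJ)/def2-SVP raises the barrier, counted from the reactant at its lowest located minimum, by 1.9 kcal/mol, both in electronic energy in the gas phase.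

One more variation remains. Going from the gas phase to a conductor-like polarizable continuum model of acetonitrile at B3LYP-D3(BJ)/def2-SVP, in electronic energy, moves the barrier, counted from the reactant at its lowest located minimum, by 0.1 kcal/mol, which counts as about the same, and going from the gas phase to the SMD (solvation model based on density) continuum model of acetonitrile at B3LYP-D3(BJ)/def2-SVP, in electronic energy, moves the barrier, counted from the reactant at its lowest located minimum, by 0.6 kcal/mol, which counts as about the same. Going from the gas phase to a conductor-like polarizable continuum model of toluene at B3LYP-D3(BJ)/def2-SVP, in electronic energy, moves the barrier, counted from the reactant at its lowest located minimum, by 0.0 kcal/mol, which counts as about the same, and going from the gas phase to the SMD (solvation model based on density) continuum model of toluene at B3LYP-D3(BJ)/def2-SVP, in electronic energy, moves the barrier, counted from the reactant at its lowest located minimum, by 0.6 kcal/mol, which counts as about the same.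

Last question: where does the step lead? The path ends with a -36.7 kcal/mol reaction energy in electronic energy between the minima at the two ends of the path at ωB97M-V/def2-TZVP//B3LYP-D3(BJ)/def2-SVP in the gas phase. The calculation also has a -36.7 kcal/mol reaction energy in electronic energy between the separate, relaxed molecules of the two sides at ωB97M-V/def2-TZVP//B3LYP-D3(BJ)/def2-SVP in the gas phase. Beside these stands a -32.5 kcal/mol reaction energy in electronic energy between the minima at the two ends of the path at B3LYP-D3(BJ)/def2-SVP in the gas phase. The blind forecast of -24.0 kcal/mol for the reaction energy in electronic energy between the separate, relaxed molecules of the two sides at ωB97M-V/def2-TZVP//B3LYP-D3(BJ)/def2-SVP in the gas phase came out 12.7 kcal/mol too high.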